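Note to self: read the drawn structures before touching any energy. In the diene `[CH2:2]=[CH:7]/[CH:8]=[CH:6]/F` the fluorine sits on C6, an end carbon, and C8 is its double-bond neighbour. The other end, C2, is a bare methylene. In the acrylate `[CH2:1]=[CH:3]C(=O)OC` the ester group sits on C3, and C1 is a bare methylene end. C2-C1 forms and C6-C3 forms. C7-C8 rises to a double bond, while C2-C7, C8-C6 and C1-C3 each drop to a single bond. The product `COC(=O)[C@@H:3]1[CH2:1][CH2:2][CH:7]=[CH:8][C@@H:6]1F` is a six-membered ring with fluorine and ester on neighbouring ring carbons, C6 and C3. As drawn, from left to right, this step is a Diels-Alder reaction. The saddle point in question is endo, with the ester carbonyl group s-cis to the acrylate's reacting double bond, and its reacting atoms form a ring of six.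

From the structures one would expect the ester group to make the acrylate a good partner, because it should lower the energy of the empty orbital on its double bond. The forecaster reasoned that the fluorine would slightly dampen the diene's reactivity. The barrier should then sit a little above that of a plain diene with acrylate. For the whole step, the forecaster argued that two pi bonds would become two sigma bonds. It thought the fluorine would tolerate the move to a saturated ring carbon. The new ring was thought to carry little penalty, and the step should be strongly downhill.

Unless something else is named, an energy here is an electronic energy at ωB97M-V/def2-TZVP on geometries from B3LYP-D3(BJ)/def2-SVP in the gas phase, and a barrier is counted from the separated molecules. The calculation gives a barrier in electronic energy above the separated molecules at ωB97M-V/def2-TZVP//B3LYP-D3(BJ)/def2-SVP in the gas phase that comes to 16.8 kcal/mol. The blind forecast of 19.0 kcal/mol for the barrier in electronic energy above the separated molecules at ωB97M-V/def2-TZVP//B3LYP-D3(BJ)/def2-SVP in the gas phase was 2.2 kcal/mol too high. For the whole step, the computed result is a reaction energy in electronic energy between the separate, relaxed molecules of the two sides at ωB97M-V/def2-TZVP//B3LYP-D3(BJ)/def2-SVP in the gas phase that comes to -48.1 kcal/mol. On that quantity, the blind forecast of -40.0 kcal/mol for the reaction energy in electronic energy between the separate, relaxed molecules of the two sides at ωB97M-V/def2-TZVP//B3LYP-D3(BJ)/def2-SVP in the gas phase was 8.1 kcal/mol too high.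

The same saddle point has a second starting point, and from there the calculation has a barrier in electronic energy above the complex of the two partners at ωB97M-V/def2-TZVP//B3LYP-D3(BJ)/def2-SVP in the gas phase that comes to 18.8 kcal/mol.

Next comes the method: on the geometries optimised at B3LYP-D3(BJ)/def2-SVP, the saddle point's and those of the minima on both sides, the barrier in electronic energy above the separated molecules in the gas phase comes to 9.6 kcal/mol at B3LYP-D3(BJ)/def2-SVP, 7.9 kcal/mol at PBE0-D3(BJ)/def2-SVP, 16.7 kcal/mol at ωB97X-D/6-311+G(d,p) and 16.8 kcal/mol at ωB97M-V/def2-TZVP. Going from B3LYP-D3(BJ)/def2-SVP to PBE0-D3(BJ)/def2-SVP//B3LYP-D3(BJ)/def2-SVP, in electronic energy in the gas phase, lowers the barrier, counted from the separated molecules, by 1.7 kcal/mol. By the same yardstick, going from B3LYP-D3(BJ)/def2-SVP to ωB97X-D/6-311+G(d,p)//B3LYP-D3(BJ)/def2-SVP, in electronic energy in the gas phase, raises the barrier, counted from the separated molecules, by 7.0 kcal/mol.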